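`C[C:8](=[S:3])[O:5][c:9]1ccccc1-c1cccc(C#N)c1`

C9-S3 has to form and C9-O5 has to break in the step `C[C:8](=[S:3])[O:5][c:9]1ccccc1-c1cccc(C#N)c1>>C[C:8]([S:3][c:9]1ccccc1-c1cccc(C#N)c1)=[O:5]`. As drawn, from left to right, this step is a 1,3 shift of an aryl group from oxygen to sulfur in O-aryl thiono compounds.

The reactant and the product are isomers, with the same atoms on both sides and no formal charge on any atom as drawn. The reactant is a thiono ester of acetic acid. Its thiocarbonyl carbon, C8, carries a methyl group, a double bond to S3 and a single bond to O5, and O5 links C8 to C9. C9 is a carbon of a benzene ring. One ring neighbour of C9 carries hydrogen; the other bears a second benzene ring, which has a cyano group meta to the bond between the two rings. The product is a thioester, an acetyl group on sulfur. In it, C8 carries a double bond to O5 and a single bond to S3, and S3 links C8 to C9. O5 has C8 as its one partner on the product side, and S3 has two partners there, where the reactant gives it one. O5-C8 rises to a double bond. C8-S3 drops to a single bond. At C9, a ring carbon bears oxygen on the reactant side and sulfur on the product side.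

Each reaction energy is taken between the reactant and the product, each at its lowest located minimum; the energies are electronic, in the gas phase; one set of geometries, optimised at B3LYP-D3(BJ)/def2-SVP, serves both levels. From M06-2X/def2-TZVP to ωB97M-V/def2-TZVP this step's reaction energy goes from -9.7 kcal/mol to -11.1 kcal/mol: the reaction energy shifts by -1.4 kcal/mol. Among the 253 steps counted for this class, the shift has its median at -1.2 kcal/mol; -1.5 kcal/mol to -1.1 kcal/mol holds eight of ten; this step, one of those counted, lies inside that span. On a further step of the class, its reaction energy at M06-2X/def2-TZVP less 1.2 kcal/mol stands for the one at ωB97M-V/def2-TZVP, give or take 0.3 kcal/mol (how far that span reaches from its median); that margin is on the change of level alone. Applied to this step, the rule turns -9.7 kcal/mol into -10.9 kcal/mol (less 1.2 kcal/mol); at ωB97M-V/def2-TZVP the calculation gives -11.1 kcal/mol; the difference, 0.2 kcal/mol, is inside the margin; if the 1.2 kcal/mol is left out, the gap comes to 1.4 kcal/mol.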